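Notes on this fork, starting from the drawings. `Fc1ccccc1[C:2]#[N+:8][S-:5]` has a fluorophenyl ring on C2, with the fluorine ortho to C2. C2 is triple-bonded to N8, which carries the formal positive charge, and N8 is bonded to S5, which carries the formal negative charge. The other molecule, `[CH2:4]=[CH:1][Se]C`, has a methylseleno group on C1, and C1 is double-bonded to C4, a bare methylene end.

C2 and S5 are the two atoms that have to find a carbon, and there are two ways to pair them. On the substituted carbon at carbon path, C2-C1 forms and S5-C4 forms: `Fc1ccccc1[C:2]#[N+:8][S-:5].C[Se][CH:1]=[CH2:4]>>C[Se][C@H:1]1[C:2](c2ccccc2F)=[N:8][S:5][CH2:4]1`. On the substituted carbon at sulfur path, C2-C4 forms and S5-C1 forms: `Fc1ccccc1[C:2]#[N+:8][S-:5].C[Se][CH:1]=[CH2:4]>>C[Se][C@@H:1]1[S:5][N:8]=[C:2](c2ccccc2F)[CH2:4]1`. Either way C1-C4 drops to a single bond and C2-N8 drops to a double bond. Each product, `C[Se][C@@H]1CSN=C1c1ccccc1F` and `C[Se][C@H]1CC(c2ccccc2F)=NS1`, is a five-membered ring of sulfur, nitrogen and three carbons. The methylseleno group ends up beside the aryl-bearing carbon in one product and beside sulfur in the other.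

From the structures one would expect the selenium lone pair to push electron density onto C4. That would make C4 the nucleophilic end of the alkene. The forecaster reasoned that C2 would be the electrophilic end of its molecule and S5 the softer, nucleophilic one. The forecaster thought that C2 should pair with C4 and S5 should close onto C1. The forecaster argued that pressing the aryl ring against the carbon with the methylseleno group would count against the other pairing. The forecaster expected that the substituted carbon at sulfur path would have the lower barrier.

Energies are given in electronic energy at ωB97M-V/def2-TZVP//B3LYP-D3(BJ)/def2-SVP in the gas phase, unless something else is named, and a barrier is counted from the separated molecules. On the two barriers, the blind forecast that the substituted carbon at sulfur path would have the lower barrier does not hold: the barrier in electronic energy above the separated molecules at ωB97M-V/def2-TZVP//B3LYP-D3(BJ)/def2-SVP in the gas phase on the substituted carbon at carbon path, 9.4 kcal/mol, and that on the substituted carbon at sulfur path, 9.3 kcal/mol, are about the same. Set side by side, the barrier in electronic energy above the separated molecules at ωB97M-V/def2-TZVP//B3LYP-D3(BJ)/def2-SVP in the gas phase of the substituted carbon at sulfur path and that of the substituted carbon at carbon path lie 0.1 kcal/mol apart, which counts as about the same. The substituted carbon at sulfur path and the substituted carbon at carbon path lie too close to name a winner.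

Next question: how far have the bonds come at each transition state? The charges are IAO charges and the bond orders are of Wiberg's kind, in the IAO basis, at B3LYP-D3(BJ)/def2-SVP. Taking the pairing of C2 with C1 and S5 with C4, C2-C1 stands at 28% of its change in bond order at the transition state of the substituted carbon at carbon path, and S5-C4 stands at 29% of its change in bond order. S5-C4 and C2-C1 are about equally far along at the transition state of the substituted carbon at carbon path. Over on the other pairing, C2-C4 stands at 32% of its change in bond order at the transition state of the substituted carbon at sulfur path, and S5-C1 stands at 21% of its change in bond order. The transition state is early in both paths.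

Now the charges at the two transition states, beginning at the aryl-bearing carbon: the charge on C2 at the transition state of the substituted carbon at carbon path, 0.11 e, and that at the transition state of the substituted carbon at sulfur path, 0.11 e, are about the same. At the sulfur, the charge on S5 at the transition state of the substituted carbon at carbon path, 0.05 e, is more positive than that at the transition state of the substituted carbon at sulfur path, 0.00 e. The two vinyl carbons carry -0.30 e on C1 at the transition state of the substituted carbon at carbon path and -0.27 e on C4. Their counterparts on the other path carry -0.32 e on C4 at the transition state of the substituted carbon at sulfur path and -0.26 e on C1.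

At the product side, the reaction energy in electronic energy between the separate, relaxed molecules of the two sides at ωB97M-V/def2-TZVP//B3LYP-D3(BJ)/def2-SVP in the gas phase on the substituted carbon at sulfur path, -52.6 kcal/mol, is higher than that on the substituted carbon at carbon path, -53.7 kcal/mol. One last pair of barriers to keep beside the ones above: the barrier in electronic energy above the separated molecules at B3LYP-D3(BJ)/def2-SVP in the gas phase on the substituted carbon at carbon path, 4.8 kcal/mol, and that on the substituted carbon at sulfur path, 3.9 kcal/mol, are about the same.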